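Take the structures as drawn, and ask what sits on the atoms that react: `F[B-:1](F)([CH2:8][CH:7]=[CH2:4])[N+:9](Cc1cccnc1)=[CH2:2]>>F[B:1](F)[N:9](Cc1cccnc1)[CH2:2][CH2:4][CH:7]=[CH2:8]`. The step drawn here, read from left to right, is a transfer of the allyl group from boron to the imine carbon within the adduct of an allylborane with an imine, over a ring of six, giving an aminoborane.

On the left you have one neutral molecule with two formal charges in it. B1 carries the negative charge and four substituents: two fluorines, N9 and the allyl group, attached through its methylene carbon C8. N9 carries the positive charge and three substituents: B1, C2 by a double bond, and a methylene group linked to a pyridine ring. What does the imine carbon C2 bear besides N9? Two hydrogens. And the allyl group? C8 has two hydrogens, C7 has one, and C4, at the other end, has two hydrogens and a double bond to C7.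

Now, which bonds change? C4-C2 forms, joining C4 of the allyl group to the imine carbon C2. C8-B1 breaks. C4-C7 drops to a single bond, C7-C8 rises to a double bond, and N9-C2 drops to a single bond. What do the reacting atoms do at the saddle point? They form a ring of six atoms, in the shape of a boat.

What is new in the product? N9 bears a four-carbon chain through C2, ending in the double bond C7-C8, while B1 has three substituents, two fluorines and N9. Both formal charges are gone.

The two barriers told here count from the reactant at its lowest located minimum; in this class one molecule passes through the saddle point; all at B3LYP-D3(BJ)/def2-SVP, geometries and harmonic frequencies too, as an ideal gas at 298.15 K and 1 atm. Zero-point energy, thermal enthalpy and entropy all change on the way up; the first two changes, and minus the temperature times the third, make the electronic barrier a free energy of activation. In electronic energy the barrier is 11.9 kcal/mol, in free energy 12.8 kcal/mol: this step's correction comes to +0.9 kcal/mol. The entropy term alone comes to +1.6 kcal/mol: a single molecule keeps its translation and nearly all its rotation on the way to the saddle point. A median correction of +1.6 kcal/mol comes from 192 counted steps of the class; the range +1.0 kcal/mol to +2.4 kcal/mol covers four of five; the step told here lies under that range. Once 1.6 kcal/mol was added, the electronic barrier came within the margin, 0.8 kcal/mol, of the barrier in free energy in at least four of five counted steps; estimate a further step likewise. This step's own sum, 13.5 kcal/mol, misses the computed 12.8 kcal/mol by 0.7 kcal/mol: inside the margin; the margin is the longer of that range's two sides from the median, so a step beyond the end nearer the median can still lie inside it.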